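Student: In `N#C[C:10]#[N+:3][N-:7][C:6]1=[C:9]([CH3:4])CCCC1>>N#C/[CH:10]=[N:3]/[N:7]=[C:6]1/CCCC[C:9]1=[CH2:4]`, which bonds have to be made and broken, and what does each side look like?

Tutor: H4-C10 has to form and H4-C4 has to break: one new bond and one lost, with H4 passing from C4 to C10. As drawn, from left to right, this step is a [1,6] shift of hydrogen from a methyl group, cis to the dipole on the far carbon of the vinyl group, to the nitrile carbon of an N-vinyl nitrile imine, giving an azine. This shift is one of two rival steps of this nitrile imine, and this calculation does not show it to beat the other, ring closure to a 4H-pyrazole.

Start with the reactant on the left. C10 carries the cyano group and a triple bond to N3, and N3 bears the formal positive charge. N7, bonded to N3, bears the formal negative charge and links the dipole to C6. C6 and C9 are the two doubly bonded members of a six-membered ring whose other four atoms are methylene carbons. C9 carries the methyl group, and the carbon of that methyl group is C4.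

Now the product on the right. C10 carries the former H4 and the cyano group and is doubly bonded to N3, and neither nitrogen bears a formal charge. C6-N7 rises to a double bond. C9-C6 drops to a single bond. C4-C9 rises to a double bond, and C4 now bears two hydrogens as a methylene end on the ring.

The geometries come from B3LYP-D3(BJ)/def2-SVP and stay the same at both levels; a reaction energy is the difference between the reactant and the product, each at its lowest located minimum; electronic energies in the gas phase are used throughout. This step's reaction energy is -15.6 kcal/mol at B3LYP-D3(BJ)/def2-SVP and -26.0 kcal/mol at ωB97M-V/def2-TZVP; that is a shift of -10.4 kcal/mol. Among the 99 steps counted for this class, the same change of level shifts the reaction energy by -7.2 kcal/mol in the median, by -8.6 kcal/mol to -5.9 kcal/mol in eight of ten; among those counted, this step lies under that span. For a further step in this class, take 7.2 kcal/mol off its reaction energy at B3LYP-D3(BJ)/def2-SVP to estimate the one at ωB97M-V/def2-TZVP, give or take 1.4 kcal/mol, that span's farthest reach from its median; it is the shift's spread that the margin measures: how near either level comes to the true value is another matter. On this step: -15.6 kcal/mol less 7.2 kcal/mol gives -22.8 kcal/mol; at ωB97M-V/def2-TZVP the calculation gives -26.0 kcal/mol; the difference, 3.2 kcal/mol, is outside the margin; without the median shift the two values lie 10.4 kcal/mol apart.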